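Two bonds concern us in this step, `CO[B:2](OC)[C@H:6]1[CH:5]=[CH:9][CH:3]=[C:4]1Cl>>CO[B:2](OC)[C@@:4]1(Cl)[CH:6]=[CH:5][CH:9]=[CH:3]1`: B2-C4 forms and B2-C6 breaks. Look at what you have been given. B2 is a boron atom carrying two methoxy groups, and the ring has five carbon atoms. In the reactant, C6 carries B2 and a hydrogen, while its ring neighbour C4 carries the chlorine. In the product, C4 carries the chlorine and B2, and C6 keeps its hydrogen. The ring bonds change too: C6-C5 rises to a double bond, C3-C9 rises to a double bond, C4-C3 drops to a single bond, and C9-C5 drops to a single bond. As drawn, from left to right, this step is a [1,5]-sigmatropic shift of a boryl group around a cyclopentadiene ring.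

So what is the barrier of this step? You have one saddle point, and several numbers can be quoted for it, all of them correct. Which kind of energy do you mean? Which level of theory? Which medium? How far apart do the numbers sit? Before any number, you need a convention: unless something else is named, barriers are counted from the reactant at its lowest located minimum and given in electronic energy, in the gas phase, at ωB97M-V/def2-TZVP//B3LYP-D3(BJ)/def2-SVP.

How high is the saddle point, then? The calculation gives a 20.4 kcal/mol barrier above the reactant at its lowest located minimum, in electronic energy at ωB97M-V/def2-TZVP//B3LYP-D3(BJ)/def2-SVP in the gas phase.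

Now walk through the kinds of energy, one at a time. Include zero-point energy and you reach a 19.3 kcal/mol barrier above the reactant at its lowest located minimum, in electronic energy with zero-point energy at ωB97M-V/def2-TZVP//B3LYP-D3(BJ)/def2-SVP in the gas phase. Next in line stands a 19.1 kcal/mol barrier above the reactant at its lowest located minimum, in enthalpy at ωB97M-V/def2-TZVP//B3LYP-D3(BJ)/def2-SVP in the gas phase. And free energy? The free energy of activation is the difference in free energy, enthalpy minus temperature times entropy, between the saddle point and the reactant. For this step you can quote a 19.9 kcal/mol barrier above the reactant at its lowest located minimum, in free energy (harmonic, 1 atm) at ωB97M-V/def2-TZVP//B3LYP-D3(BJ)/def2-SVP in the gas phase. What about the low modes? Here you find a 19.7 kcal/mol barrier above the reactant at its lowest located minimum, in free energy (low modes after Grimme, 1 atm) at ωB97M-V/def2-TZVP//B3LYP-D3(BJ)/def2-SVP in the gas phase. And the standard state? The two entries are a 19.9 kcal/mol barrier above the reactant at its lowest located minimum, in free energy (harmonic, 1 M) at ωB97M-V/def2-TZVP//B3LYP-D3(BJ)/def2-SVP in the gas phase and a 19.7 kcal/mol barrier above the reactant at its lowest located minimum, in free energy (low modes after Grimme, 1 M) at ωB97M-V/def2-TZVP//B3LYP-D3(BJ)/def2-SVP in the gas phase.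

Now keep the structures and swap the method. With the saddle point and the minima on both sides kept as optimised at B3LYP-D3(BJ)/def2-SVP, the barrier in electronic energy above the reactant at its lowest located minimum in the gas phase comes to 20.3 kcal/mol at B3LYP-D3(BJ)/def2-SVP, 21.2 kcal/mol at B3LYP/6-31G(d), 20.6 kcal/mol at B3LYP-D3(BJ)/6-31G(d), 19.0 kcal/mol at M06-2X/6-311+G(d,p) and 20.4 kcal/mol at ωB97M-V/def2-TZVP. What does each alternative do against the level of the geometry? First, with B3LYP-D3(BJ)/def2-SVP as the reference, B3LYP/6-31G(d)//B3LYP-D3(BJ)/def2-SVP moves the barrier, counted from the reactant at its lowest located minimum, by no more than 0.9 kcal/mol, in electronic energy in the gas phase: the two values count as about the same. Second, with B3LYP-D3(BJ)/def2-SVP as the reference, B3LYP-D3(BJ)/6-31G(d)//B3LYP-D3(BJ)/def2-SVP moves the barrier, counted from the reactant at its lowest located minimum, by no more than 0.3 kcal/mol, in electronic energy in the gas phase: the two values count as about the same. Third, with B3LYP-D3(BJ)/def2-SVP as the reference, M06-2X/6-311+G(d,p)//B3LYP-D3(BJ)/def2-SVP gives a barrier, counted from the reactant at its lowest located minimum, that is 1.3 kcal/mol lower, in electronic energy in the gas phase.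

Last come the continuum models. Take one solvent: going from the gas phase to a conductor-like polarizable continuum model of acetonitrile at B3LYP-D3(BJ)/def2-SVP, in electronic energy, moves the barrier, counted from the reactant at its lowest located minimum, by 0.1 kcal/mol: the two values count as about the same, and going from the gas phase to the SMD (solvation model based on density) continuum model of acetonitrile at B3LYP-D3(BJ)/def2-SVP, in electronic energy, moves the barrier, counted from the reactant at its lowest located minimum, by 0.2 kcal/mol: the two values count as about the same. Take the other: going from the gas phase to a conductor-like polarizable continuum model of toluene at B3LYP-D3(BJ)/def2-SVP, in electronic energy, moves the barrier, counted from the reactant at its lowest located minimum, by 0.1 kcal/mol: the two values count as about the same, and going from the gas phase to the SMD (solvation model based on density) continuum model of toluene at B3LYP-D3(BJ)/def2-SVP, in electronic energy, moves the barrier, counted from the reactant at its lowest located minimum, by 0.1 kcal/mol: the two values count as about the same.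

Where does the step lead? The path shows a reaction energy that comes to 4.5 kcal/mol between the minima at the two ends of the path, in electronic energy at B3LYP-D3(BJ)/def2-SVP in the gas phase. The step has a reaction energy that comes to 4.7 kcal/mol between the minima at the two ends of the path, in electronic energy at ωB97M-V/def2-TZVP//B3LYP-D3(BJ)/def2-SVP in the gas phase.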